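The forecaster saw the structures and the bonds that change, and it saw no number from the calculation. The reaction as drawn is `c1c(CN([C:7]([O:9][C:6](C)([CH3:2])C)=[O:5])C2N=CN3C(=NCC3)C=2C(=O)OCC)cccc1>>c1cccc(CN(C2N=CN3CCN=C3C=2C(=O)OCC)[C:7](=[O:9])[OH:5])c1.[C:6](C)(C)=[CH2:2]`.

Read left to right, the step is a loss of isobutene from a tert-butyl carbamate.

In the reactant, O9 joins the carbonyl carbon C7 to C6, the tertiary carbon of the tert-butyl group. C2 is one of the methyl carbons on C6, and H2 is a hydrogen on C2. C7 also carries the carbonyl oxygen O5 and a nitrogen, which bears a benzyl group and a fused ring system with an ethyl ester group. Between the drawn structures O5-H2 forms, while O9-C6 and C2-H2 break. C7-O5 becomes single, and C7-O9 and C6-C2 each rise to a double bond.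

From these drawings the forecaster had to estimate one barrier and two lengths at the transition state. The forecaster pictured a single concerted elimination with O5 plucking H2 from C2. The forecaster reasoned that the tertiary carbon should stabilise positive charge very well. The forecaster pictured a transition state like a tert-butyl cation paired with a carbamate anion. The forecaster concluded that O9-C6 should be heavily broken there. The forecaster expected C2-H2 to be only moderately stretched, with H2 partly shared with O5.

For the barrier, the forecaster reasoned that the ring system should draw away the nitrogen lone pair. It reasoned that this should make the carbamate a somewhat better leaving group. The forecaster argued that the gas phase should offer the separated charge no stabilisation. The forecaster thought that counting electronic energy alone should push the estimate up. The forecaster concluded that the activated leaving group should pull it back down.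

Behind both energies and geometries stands OrbMol v2 (a neural network potential). The potential aims to copy ωB97M-V in def2-TZVPD. A small network trained on related steps at the potential's target DFT level corrected the electronic energies.

Counting starts at the reactant-side minimum, with gas-phase electronic energy.

The climb for this step comes out as a 41.4 kcal/mol barrier. A single starting conformer underlies the barrier.

The blind forecast of 39.0 kcal/mol for the barrier lies 2.4 kcal/mol under the calculated value.

The step as a whole carries an energy of reaction of 12.9 kcal/mol from start to end of the path, with the products together as one complex.

The geometries come next. The bond orders are Wiberg's, from GFN2-xTB.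

The new bond to H2 appears in the calculation as O5-H2 measuring 1.39 Å at the saddle and O5-H2 measuring 0.98 Å at the end of the path. The optimised saddle-point structure has O5-H2 with a bond order of 0.29 in the transition structure, O9-C6 with a bond order of 0.18 and C2-H2 with a bond order of 0.53. Among the bonds that shift in order, the same structure has C7-O5 with a bond order of 1.35, C7-O9 with a bond order of 1.45 and C6-C2 with a bond order of 1.37.

The breaking carbon-oxygen bond appears as O9-C6 measuring 1.47 Å at the path's reactant end and O9-C6 measuring 2.20 Å at the transition state.

The forecast of 2.35 Å for O9-C6 is 0.15 Å longer than the calculated value.

The breaking carbon-hydrogen bond, for its part, shows a C2-H2 length of 1.09 Å in the path's first minimum and C2-H2 measuring 1.26 Å at the transition state.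

The forecast of 1.27 Å for C2-H2 is 0.01 Å longer than the calculated value. The electronic energies include no zero-point energy, while a hydrogen moves in this step.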